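We put the step on the board: `[Pd:6](<-[C:5]1N(CCN1c1c(C)cc(C)cc1C)c1c(C)cc(cc1C)C)([Br:3])[C@H:1](C(=O)OC)[CH2:4]c1c2NC(=O)/C(c2ccc1)=C1/C(=O)c2c(cc(cc2)Br)N1>>[PdH:6]<-1([Br:3])(<-[CH:4](=[CH:1]1C(=O)OC)c1cccc2c1NC(/C2=C1\Nc2c(C1=O)ccc(Br)c2)=O)<-[C:5]1N(CCN1c1c(cc(cc1C)C)C)c1c(cc(cc1C)C)C`. We start at the far end, at the bromine on the benzene ring of the indolinone half, and cross the carbon-carbon double bond into the oxindole half. Each half carries a ring nitrogen with its hydrogen and a carbonyl. From the benzene ring of the oxindole we step onto C4, which carries H4 and one further hydrogen. C4 is bonded to C1, which carries a methyl ester and one hydrogen, and C1 is bonded to the metal. In kind, the step is a beta-hydride elimination at palladium. At the start Pd6 carries a dimesityl imidazolidinylidene carbene and bromide. OrbMol v2 (a neural network potential) produced both geometries and energies. By the drawing, Pd6-H4 forms, and C4-H4 breaks; C4 joins Pd6 as part of the bound alkene.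

The drawing leaves us three questions. What holds H4 near the metal before it leaves carbon? At the start H4 and C4 are held by Pd6 in an agostic contact that is not drawn. Which way do the ester and the aryl group face once the alkene has formed? At the end the two groups on the bound alkene stand on opposite sides of the double bond. Which groups face each other across the metal? On Pd6, C1 lies opposite C5 at the start and the former H4 opposite Br3 at the end; forms with the ligands rearranged were not computed.

Now we walk the three points. Does the hydrogen leave carbon early or late? C4-H4 is 1.24 Å in the reactant form and 1.65 Å at the saddle. Pd6-H4 is 1.56 Å at the transition state and 1.53 Å in the product form. How does the carbon pair sit on the metal along the way? Pd6-C4 passes from 2.27 Å in the reactant form to 2.23 Å at the saddle. In the reactant form Pd6-C1 is 2.05 Å, at the saddle point 2.13 Å, in the product form 2.23 Å. How far along is the alkene when we reach the saddle? At the transition state C1-C4 comes to 1.41 Å; it is 1.47 Å in the reactant form and 1.37 Å in the product form. What do the two ligands that stay put do meanwhile? Pd6-Br3 moves from 2.44 Å through 2.50 Å at the saddle point to 2.55 Å. Pd6-C5 passes from 2.04 Å in the reactant form to 2.02 Å at the transition state and to 1.98 Å in the product form.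

OrbMol v2 was fitted to ωB97M-V/def2-TZVPD; a small network trained at this level on like steps corrected its electronic energies. What does moving H4 cost us, and where does the step end? The scale is gas-phase electronic energy, from the starting form. We read a barrier of 1.4 kcal/mol on the board. The barrier rests on a single initial conformer. The second minimum sits 2.2 kcal/mol below the first. In one direction, forward or back, the barrier is near the error of the method. Zero-point energy is missing from the electronic energies, and a hydrogen moves in this step. The earlier and later steps of the cycle were left out.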